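Given only the drawing `CCC/[C:6]([C:7](C)=[O:9])=[C:1](\C)[CH3:2]>>CCC/[C:6](=[C:7](\C)[OH:9])[C:1](C)=[CH2:2]`, the forecaster thought of one hydrogen moving within a single molecule. The step drawn here, read from left to right, is a [1,5] sigmatropic shift of hydrogen from a methyl group, cis to the carbonyl group, to the oxygen of an enone or enal, giving a dienol.

The structures show what has to change. H2 sits on C2, a methyl carbon joined to C1. C1 also bears a second methyl group and is double-bonded to C6, which carries a propyl chain. C6 is joined to C7, the carbonyl carbon, which bears a further methyl group and whose oxygen is O9. The bond H2-O9 forms and H2-C2 breaks. C2-C1 rises to a double bond and C1-C6 drops to a single bond. C6-C7 rises to a double bond and C7-O9 drops to a single bond.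

The forecaster reasoned that this shift should face a steep climb because the hydrogen would have to bridge its two ends along a bent line. It thought that oxygen as the receiving atom would help only a little. The forecaster judged the dienol to be less stable than the starting ketone. It inferred that the transition state should therefore be late and should resemble the product. It expected H2-C2 to be stretched well past its normal length at that point, and it expected H2-O9 to be only slightly longer than a normal hydroxyl bond.

How long are the two bonds to H2 at the transition state, where does that point lie on the path, and how high is the barrier?

The calculation locates a saddle point with a single imaginary frequency of 1749i cm-1. Of the stretching of the two forming and breaking bonds in the imaginary mode, H2-C2 makes up 46%, while of the stretching of the two forming and breaking bonds in the imaginary mode, H2-O9 makes up 54%. The carbon side of the transfer begins with H2-C2 at 1.10 Å at the reactant end of the path. The saddle point has H2-C2 at 1.39 Å at the transition state. The forecast of 1.42 Å for H2-C2 turned out 0.03 Å too long, which counts as a hit. The oxygen side has as its reference H2-O9 at 0.97 Å at the product end of the path. In the optimised saddle point stands H2-O9 at 1.24 Å at the transition state: the forecast of 1.24 Å for H2-O9 turned out exactly right, which counts as a hit.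

Lengths alone leave open how the electrons are shared out, so the bond orders and charges come next. By bond order is meant the Wiberg bond order in the IAO basis, by charge the IAO charge, at B3LYP-D3(BJ)/def2-SVP. The two bonds to the moving hydrogen show a bond order of 0.43 for H2-C2 at the transition state and a bond order of 0.42 for H2-O9. Along the chain from C2 to C6 the saddle point has a bond order of 1.36 for C2-C1 and a bond order of 1.36 for C1-C6. Further on stand a bond order of 1.35 for C6-C7 and a bond order of 1.40 for C7-O9. The moving hydrogen has 0.16 e on H2 at the reactant end of the path and then 0.27 e on H2 at the transition state. Its carbon partner has -0.39 e on C2 at the reactant end of the path and then -0.47 e on C2 at the transition state. Its oxygen partner has -0.42 e on O9 at the reactant end of the path and then -0.43 e on O9 at the transition state.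

The place of the saddle point on the path can now be taken up. H2-C2 has covered 56% of the way to its product bond order, and H2-O9 has covered 52% of the way to its product bond order. H2-C2 and H2-O9 are about equally far along at the transition state. The two forming and breaking bonds have made 54% of their change in bond order on average at the transition state. Along the path the bonds change in one stage. The blind forecast that the transition state would be late does not hold: the transition state is central.

The energies of the step close this account. Unless something else is named, barriers are counted from the minimum at the reactant end of the path and given in free energy (harmonic, 1 M), in the gas phase, at ωB97M-V/def2-TZVP//B3LYP-D3(BJ)/def2-SVP. Between the two ends the calculation places a 10.3 kcal/mol reaction energy at ωB97M-V/def2-TZVP//B3LYP-D3(BJ)/def2-SVP in the gas phase, in free energy (harmonic, 1 M), between the minima at the two ends of the path. A polar continuum comes in with one comparison: going from the gas phase to the SMD (solvation model based on density) continuum model of acetonitrile at B3LYP-D3(BJ)/def2-SVP, in electronic energy, raises the barrier, counted from the reactant at its lowest located minimum, by 1.3 kcal/mol. A nonpolar one comes in with another: going from the gas phase to the SMD (solvation model based on density) continuum model of toluene at B3LYP-D3(BJ)/def2-SVP, in electronic energy, moves the barrier, counted from the reactant at its lowest located minimum, by 0.9 kcal/mol: the two values count as about the same. For the choice of functional and basis, one set of structures, the saddle point and the minima on both sides as optimised at B3LYP-D3(BJ)/def2-SVP, gives a barrier in free energy (harmonic, 1 M) above the minimum at the reactant end of the path in the gas phase of 24.4 kcal/mol at B3LYP-D3(BJ)/def2-SVP, 25.7 kcal/mol at B3LYP-D3(BJ)/def2-TZVP, 27.7 kcal/mol at M06-2X/6-311+G(d,p), 30.1 kcal/mol at M06-2X/6-31G(d) and 27.6 kcal/mol at ωB97M-V/def2-TZVP. The blind forecast of 36.0 kcal/mol for the barrier in free energy (harmonic, 1 M) above the minimum at the reactant end of the path at ωB97M-V/def2-TZVP//B3LYP-D3(BJ)/def2-SVP in the gas phase turned out 8.4 kcal/mol too high.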